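Note to self, the bonds to make and break, with labels as in this drawing: `COC[C@:8]1(C)[CH:3]=[CH:7][CH2:2][S:5]1(=O)=O>>COC/[C:8](C)=[CH:3]/[CH:7]=[CH2:2].O=[S:5]=O`.

As drawn, from left to right, this step is a cheletropic loss of sulfur dioxide from a 3-sulfolene to a diene.

Two bonds break, C8-S5 and C2-S5, and both run to S5. Between atoms that are unbonded on the left, the right side shows no new bond. The left side is one molecule, a five-membered ring of one sulfur and four carbons. S5 carries two doubly bonded oxygens and sits between C8 and C2. C8 bears a methyl group and a methoxymethyl group, is joined to C3, and is a stereocentre as drawn. C3 and C7 share the ring's double bond, and C2 is a methylene linking C7 to S5.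

The right side is two separate molecules. One is sulfur dioxide, `O=[S:5]=O`: S5 with its two oxygens and no bond to carbon. The other is the open-chain diene `[CH2:2]=[CH:7]/[CH:3]=[C:8](\C)COC`, with C8, C3, C7 and C2 as its four-carbon backbone. C8-C3 rises to a double bond. C7-C2 rises to a double bond. C3-C7 drops to a single bond. C2 is now a terminal methylene. C8 holds its methyl and methoxymethyl groups on a double-bond carbon, so it is no longer a stereocentre. Across C8-C3, the drawing puts the methyl group on the same side as C7 and the methoxymethyl group on the opposite side.

By reaction energy is meant the difference between the separate, relaxed molecules of the two sides; the two levels differ in how the energy is computed, not in the structures: the geometries are those of B3LYP-D3(BJ)/def2-SVP; electronic energies in the gas phase are used throughout. From B3LYP-D3(BJ)/def2-SVP to B3LYP-D3(BJ)/def2-TZVP this step's reaction energy goes from 10.3 kcal/mol to 11.4 kcal/mol; that is a shift of +1.1 kcal/mol. Over 493 counted steps of this class, the median shift is +4.1 kcal/mol and eight of ten fall between +2.3 kcal/mol and +5.6 kcal/mol; among those counted, this step lies under that span. As to a further step of the class, the class's rule gives that step's reaction energy at B3LYP-D3(BJ)/def2-TZVP as the one at B3LYP-D3(BJ)/def2-SVP plus 4.1 kcal/mol, with a margin of 1.8 kcal/mol, as far as that span reaches from the median; such a margin covers the move from one level to the other and says nothing of the error left at the second. Applied to this step, the rule turns 10.3 kcal/mol into 14.4 kcal/mol (plus 4.1 kcal/mol), where B3LYP-D3(BJ)/def2-TZVP gives 11.4 kcal/mol, a gap of 3.0 kcal/mol, outside the margin.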